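The bonds to be made and broken are read from `C[C:2]1=[CH:9][CH:5]=[CH:3]C1.N#C[C:6]#[CH:4]>>C[C@:2]12C[C@H:3]([CH:5]=[CH:9]1)[CH:4]=[C:6]2C#N`: C2-C6 and C3-C4 are made, and none is broken outright. The step drawn here, read from left to right, is a Diels-Alder reaction with an alkyne as the dienophile.

What are the two molecules? The first, `C[C:2]1=[CH:9][CH:5]=[CH:3]C1`, is a cyclopentadiene that carries a methyl group. Its five-membered ring holds C2, C9, C5, C3 and one unlabelled methylene carbon, which links C3 to C2. C2-C9 and C5-C3 are drawn as double bonds, and C9-C5 as the single bond between them. The methyl group stands on C2, while C9, C5 and C3 each carry one hydrogen. The second, `[CH:4]#[C:6]C#N`, is cyanoacetylene. Its C6-C4 is a triple bond, C6 bears the cyano group and C4 bears one hydrogen.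

Which ends meet? C2, the ring carbon with the methyl group, bonds to C6, the alkyne carbon with the cyano group. C3 bonds to C4, the alkyne carbon with the hydrogen. At the saddle point the reacting atoms form a ring of six atoms.

What becomes of the bonds already present? C9-C5 rises to a double bond. C2-C9 drops to a single bond, C5-C3 drops to a single bond, and C6-C4 drops to a double bond.

What is new in the product? In `C[C@:2]12[CH:9]=[CH:5][C@H:3]([CH:4]=[C:6]1C#N)C2`, a six-membered ring runs through C2, C9, C5, C3, C4 and C6, and the methylene carbon bridges C2 and C3. C2 now bears the methyl group, the methylene carbon, C9 and C6, with no hydrogen on it.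

Counted from the separated molecules: electronic energies, gas phase, geometries from B3LYP-D3(BJ)/def2-SVP throughout. This step's barrier reads 7.1 kcal/mol at B3LYP-D3(BJ)/def2-SVP and 15.7 kcal/mol at ωB97M-V/def2-TZVP, a move by +8.6 kcal/mol. That move has a median of +5.5 kcal/mol in its class (78 steps computed alike) and runs from +3.9 kcal/mol to +7.8 kcal/mol in eight of ten: this step lies over the upper end of that span. A next step of this class computed alike: its barrier at B3LYP-D3(BJ)/def2-SVP plus the class's median, give or take 2.3 kcal/mol, is what to expect at ωB97M-V/def2-TZVP: it held in eight of ten or more of these steps. For this step the sum did not come within the allowance: 12.6 kcal/mol, 3.1 kcal/mol from its barrier at ωB97M-V/def2-TZVP.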